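On seeing `C[S:8]C.C[CH2:2][F:6]>>C[S+:8](C)[CH2:2]C.[F-:6]`, the forecaster thought of S8 attacking C2 from the side opposite the carbon-fluorine bond. The step drawn here, read from left to right, is a bimolecular alkylation of a sulfide by an alkyl halide to a sulfonium salt. Partner A is `C[S:8]C`, which bears S8, and partner B is `C[CH2:2][F:6]`, which bears C2 and F6.

What do the drawn structures settle? On the left stand two neutral molecules. S8 sits between two methyl groups, and C2 carries a methyl group, two hydrogens and F6. On the right S8 has three carbon neighbours and a positive formal charge, and F6 is a free anion. So S8-C2 forms and C2-F6 breaks.

How hard should the step be? The forecaster reasoned that fluoride would leave poorly, since a strong, short carbon-fluorine bond would have to be cleaved. The methyl group on C2 should raise the barrier over the simplest case. The forecaster inferred its barrier from these two points.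

What should the transition state look like? The forecaster reasoned that the step would be uphill, since neutral partners would give a pair of ions. It reasoned that an uphill step should have a transition state resembling the products. It pictured C2-F6 stretched well beyond its normal length. It pictured S8-C2 still longer than a normal single bond. The forecaster concluded that the transition state would be late.

How long is C2-F6 along the path? The path opens with C2-F6 at 1.42 Å at the reactant end of the path, and the optimised structure then has C2-F6 at 2.03 Å at the transition state. The forecast of 1.95 Å for C2-F6 is 0.08 Å shorter than the calculated value and counts as a hit.

How long is S8-C2? The path ends with S8-C2 at 1.83 Å at the product end of the path, and the saddle structure has S8-C2 at 2.36 Å at the transition state. The forecast of 2.25 Å for S8-C2 is 0.11 Å shorter than the calculated value and counts as a hit.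

Which frontier orbitals lie closest in energy? Partner A offers the HOMO of partner A at -6.3 eV at B3LYP-D3(BJ)/ma-def2-SVP (with p functions on hydrogen), and partner B offers the LUMO of partner B at 0.5 eV at B3LYP-D3(BJ)/ma-def2-SVP (with p functions on hydrogen). The gap from the HOMO of partner B to the LUMO of partner A at B3LYP-D3(BJ)/ma-def2-SVP (with p functions on hydrogen), 9.6 eV, is larger than the gap from the HOMO of partner A to the LUMO of partner B at B3LYP-D3(BJ)/ma-def2-SVP (with p functions on hydrogen), 6.7 eV.

Where does the charge go? Charges are IAO charges and bond orders are Wiberg bond orders in the IAO basis, at B3LYP-D3(BJ)/ma-def2-SVP (with p functions on hydrogen). S8 goes from 0.04 e on S8 at the reactant end of the path to 0.33 e on S8 at the transition state. F6 goes from -0.38 e on F6 at the reactant end of the path to -0.77 e on F6 at the transition state. Partner A has given up 0.37 e of charge at the transition state, and partner B has taken up 0.37 e of charge at the transition state.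

How far have the bonds come? The optimised structure carries an S8-C2 bond order of 0.48 at the transition state and a C2-F6 bond order of 0.30. Along the path the bonds change in one stage. S8-C2 has made 50% of its change in bond order at the transition state, and C2-F6 has made 66% of its change in bond order. The two forming and breaking bonds have made 58% of their change in bond order on average. The blind forecast that the transition state would be late does not hold: this is a central transition state.

What does it cost to bring the partners into that shape? Unless something else is named, an energy here is an electronic energy at ωB97M-V/def2-TZVP on geometries from B3LYP-D3(BJ)/ma-def2-SVP (with p functions on hydrogen) in a conductor-like polarizable continuum model of acetonitrile, and a barrier is counted from the complex of the two partners; the geometries were optimised in that medium too. The electronic distortion energy of partner A at B3LYP-D3(BJ)/ma-def2-SVP (with p functions on hydrogen) in a conductor-like polarizable continuum model of acetonitrile, 0.2 kcal/mol, is smaller than that of partner B, 41.3 kcal/mol. Against that cost stands an electronic interaction energy of -14.5 kcal/mol between the two distorted partners at the transition state at B3LYP-D3(BJ)/ma-def2-SVP (with p functions on hydrogen) in a conductor-like polarizable continuum model of acetonitrile.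

What separates the two ends of the path? The calculation assigns the step an 11.1 kcal/mol reaction energy in electronic energy between the minima at the two ends of the path at ωB97M-V/def2-TZVP//B3LYP-D3(BJ)/ma-def2-SVP (with p functions on hydrogen) in a conductor-like polarizable continuum model of acetonitrile.

How high is the climb from the complex? With the saddle point and the minima on both sides kept as optimised at B3LYP-D3(BJ)/ma-def2-SVP (with p functions on hydrogen), the barrier in electronic energy above the complex of the two partners in a conductor-like polarizable continuum model of acetonitrile comes to 29.4 kcal/mol at B3LYP-D3(BJ)/ma-def2-SVP (with p functions on hydrogen), 38.7 kcal/mol at M06-2X/def2-TZVP, 34.3 kcal/mol at PBE0-D3(BJ)/def2-TZVP, 37.0 kcal/mol at ωB97X-D/def2-TZVP and 36.5 kcal/mol at ωB97M-V/def2-TZVP. The blind forecast of 35.0 kcal/mol for the barrier in electronic energy above the complex of the two partners at ωB97M-V/def2-TZVP//B3LYP-D3(BJ)/ma-def2-SVP (with p functions on hydrogen) in a conductor-like polarizable continuum model of acetonitrile lies 1.5 kcal/mol under the calculated value and counts as a hit.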